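`N[C:1](=O)[O:5]/[CH:4]=[CH:6]/O`

The ring in which the bonds change is the ring of four reacting atoms at the saddle point, C1, O5, C4 and C6, in this reaction as drawn: `N[C:1](=O)[O:5]/[CH:4]=[CH:6]/O>>N[C:1](=O)[C@H:6](O)[CH:4]=[O:5]`. The class of this step gathers steps that start from one molecule, drawn from a public data set and recomputed at one level, in each of which, as here, a carbon-carbon bond forms, a carbon-oxygen bond breaks, a carbon-oxygen single bond becomes a double bond and a carbon-carbon double bond becomes a single bond. Membership goes by the changing bonds and by which of them share an atom, not by what else the molecule bears; the largest member has 10 non-hydrogen atoms.

The reactant is a single open-chain molecule. At one end stands C1, a carbonyl carbon that bears an amino group and a doubly bonded oxygen and has a single bond to O5. O5 links C1 to C4. C4 bears one hydrogen and has a double bond to C6, and C6 bears one hydrogen and a hydroxyl group. As drawn, O5 and that hydroxyl group stand on opposite sides of the C4-C6 double bond. In the step, the C1-C6 bond forms and the C1-O5 bond breaks. The C4-O5 bond rises to a double bond, and the C4-C6 bond drops to a single bond. New in the product are the carbon-carbon bond between C1 and C6, which makes C1 an amide carbon, and an aldehyde group made up of C4, its hydrogen and O5. C6 now bears C1, C4, a hydrogen and the hydroxyl group, and it is a stereocentre, drawn as one configuration.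

B3LYP-D3(BJ)/def2-SVP, gas phase, for energies, geometries and harmonic frequencies alike; in this class one molecule passes through the saddle point, and both barriers count from the minimum at the reactant end of the path. To the electronic barrier is added the change in zero-point energy, the energy that a molecule's vibrations keep even at absolute zero. With zero-point energy the barrier of this step reads 58.7 kcal/mol, in electronic energy 61.0 kcal/mol: they differ by the correction, -2.3 kcal/mol. Over 79 counted steps of the class: a median correction of -2.3 kcal/mol, -3.1 kcal/mol to -1.4 kcal/mol for four in five; this step's correction lies inside that range. On a further step of the class take 2.3 kcal/mol off the electronic barrier and keep a margin of 0.9 kcal/mol: that held in at least four of five counted steps. Here: 61.0 kcal/mol less 2.3 kcal/mol leaves 58.7 kcal/mol, against 58.7 kcal/mol computed: 0.0 kcal/mol apart, inside the margin.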